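Bonds to make in `C[C:3](C)=[S+:2][O-:5].Brc1ccc([C:8]#[CH:1])cc1>>C[C:3]1(C)[S:2][O:5][C:8](c2ccc(Br)cc2)=[CH:1]1`: C3-C1 and O5-C8, both new on the product side. Bonds to break: no atom pair comes apart entirely.

As drawn, from left to right, this step is a 1,3-dipolar cycloaddition of a sulfine (a thiocarbonyl oxide) to an alkyne.

Left side, the sulfine: C3 carries two methyl groups and a double bond to S2, and S2 carries O5, with the formal plus on S2 and the formal minus on O5. Left side, the alkyne: C1 is its end carbon and carries one hydrogen, while C8 is its inner carbon and carries a phenyl ring with bromine para to C8. C1-C8 is a triple bond here. Right side, just one molecule: a five-membered ring running C3, S2, O5, C8, C1 and back to C3, with the formal charges gone. Note to self: C3-C1 joins the two molecules at one end of the ring's new stretch, O5-C8 at the other. C3-S2 drops to a single bond. C1-C8 is a double bond in the ring. C3 ends up with four single bonds, to its two methyl groups, S2 and C1. S2 is neutral, with single bonds to C3 and O5.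

The energies are electronic, in the gas phase; a reaction energy is the difference between the separate, relaxed molecules of the two sides; both levels are run on one set of geometries, from B3LYP-D3(BJ)/def2-SVP. From B3LYP/def2-SVP to B3LYP-D3(BJ)/def2-SVP this step's reaction energy goes from -52.7 kcal/mol to -59.9 kcal/mol; that is a shift of -7.2 kcal/mol. Among the 679 steps counted for this class, the median shift is -8.7 kcal/mol and eight of ten fall between -10.6 kcal/mol and -6.5 kcal/mol; this step, one of those counted, lies inside that span. For a further step in this class, the reaction energy at B3LYP-D3(BJ)/def2-SVP is estimated as the one at B3LYP/def2-SVP less 8.7 kcal/mol, allowing 2.2 kcal/mol (how far that span reaches from its median); that margin is on the change of level alone. Worked on this step, -52.7 kcal/mol less 8.7 kcal/mol makes -61.4 kcal/mol, where B3LYP-D3(BJ)/def2-SVP gives -59.9 kcal/mol; the two values lie 1.5 kcal/mol apart, inside the margin. The def2-SVP basis is too small for the bonds of oxidised sulfur. B3LYP-D3(BJ)/def2-SVP puts this step's reaction energy too low: on the same geometries ωB97M-V/def2-TZVP gives -48.7 kcal/mol.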